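`Fc1ccc([C:1]#[N+:4][CH2-:8])cc1.c1csc([C:9]#[CH:6])c1`

Start with what sits on the reacting atoms. In the first molecule, C1 carries a fluorophenyl ring and is joined to N4, which is joined in turn to a bare methylene end, C8. As drawn, N4 bears the positive charge and C8 the negative one. In the second molecule, C9 carries a thiophene ring and C6 is the terminal alkyne carbon with its one hydrogen. The step on paper is `Fc1ccc([C:1]#[N+:4][CH2-:8])cc1.c1csc([C:9]#[CH:6])c1>>Fc1ccc([C:1]2=[N:4][CH2:8][CH:6]=[C:9]2c2cccs2)cc1`.

The step drawn here, read from left to right, is a 1,3-dipolar cycloaddition of a nitrile ylide to an alkyne.

Two new bonds form, C1-C9 and C8-C6. The product holds a five-membered ring with one nitrogen in it.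

The forecaster reasoned that the filled orbital of the dipole would feed the empty orbital of the alkyne. The forecaster expected the linear dipole and the alkyne to bend as the ring formed. It reasoned that good orbital overlap would pay for that bending. It concluded that the climb would be an easy one. The forecaster judged that the reaction energy would come from trading two pi interactions for two new carbon-carbon single bonds and a ring. It thought the gain would stay below that of a ring with unbroken conjugation, because the methylene at C8 would interrupt it. It still expected an exothermic step.

For everything from here on, energies are given in electronic energy at ωB97M-V/def2-TZVP//B3LYP-D3(BJ)/def2-SVP in the gas phase and a barrier is counted from the separated molecules, unless something else is named. The calculation puts the step at a barrier that comes to 6.5 kcal/mol in electronic energy above the separated molecules at ωB97M-V/def2-TZVP//B3LYP-D3(BJ)/def2-SVP in the gas phase. The blind forecast of 9.0 kcal/mol for the barrier in electronic energy above the separated molecules at ωB97M-V/def2-TZVP//B3LYP-D3(BJ)/def2-SVP in the gas phase was 2.5 kcal/mol too high.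

The same saddle point can be quoted in other kinds of energy. The first correction brings a barrier that comes to 7.1 kcal/mol in electronic energy with zero-point energy above the separated molecules at ωB97M-V/def2-TZVP//B3LYP-D3(BJ)/def2-SVP in the gas phase. Next in line stands a barrier that comes to 7.0 kcal/mol in enthalpy above the separated molecules at ωB97M-V/def2-TZVP//B3LYP-D3(BJ)/def2-SVP in the gas phase. Then the computed count reaches a barrier that comes to 19.6 kcal/mol in free energy (harmonic, 1 atm) above the separated molecules at ωB97M-V/def2-TZVP//B3LYP-D3(BJ)/def2-SVP in the gas phase.

The treatment of low modes after Grimme gives each vibration an entropy between that of a harmonic oscillator and that of a free rotor, closer to the rotor the softer the vibration, while zero-point energy and enthalpy stay harmonic. That treatment yields a barrier that comes to 20.9 kcal/mol in free energy (low modes after Grimme, 1 atm) above the separated molecules at ωB97M-V/def2-TZVP//B3LYP-D3(BJ)/def2-SVP in the gas phase. A change of standard state gives a barrier that comes to 17.7 kcal/mol in free energy (harmonic, 1 M) above the separated molecules at ωB97M-V/def2-TZVP//B3LYP-D3(BJ)/def2-SVP in the gas phase. The same change under the Grimme treatment gives a barrier that comes to 19.0 kcal/mol in free energy (low modes after Grimme, 1 M) above the separated molecules at ωB97M-V/def2-TZVP//B3LYP-D3(BJ)/def2-SVP in the gas phase.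

Up to here every count began at the separated molecules. The other starting point is the complex, and there the step shows a barrier that comes to 13.3 kcal/mol in electronic energy above the complex of the two partners at ωB97M-V/def2-TZVP//B3LYP-D3(BJ)/def2-SVP in the gas phase. The matching Grimme count shows a barrier that comes to 13.9 kcal/mol in free energy (low modes after Grimme, 1 M) above the complex of the two partners at ωB97M-V/def2-TZVP//B3LYP-D3(BJ)/def2-SVP in the gas phase.

Now to where the step leads. The step ends with a reaction energy that comes to -95.2 kcal/mol in electronic energy between the separate, relaxed molecules of the two sides at ωB97M-V/def2-TZVP//B3LYP-D3(BJ)/def2-SVP in the gas phase. The blind forecast of -70.0 kcal/mol for the reaction energy in electronic energy between the separate, relaxed molecules of the two sides at ωB97M-V/def2-TZVP//B3LYP-D3(BJ)/def2-SVP in the gas phase was 25.2 kcal/mol too high. The path shows a reaction energy that comes to -88.1 kcal/mol in electronic energy between the minima at the two ends of the path at ωB97M-V/def2-TZVP//B3LYP-D3(BJ)/def2-SVP in the gas phase. The calculation also reports a reaction energy that comes to -81.7 kcal/mol in electronic energy between the minima at the two ends of the path at B3LYP-D3(BJ)/def2-SVP in the gas phase.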